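`C[C:8]1(C)[CH:4]=[CH:1][CH:9]=[C:6](c2ccccc2)[S:7]1`

Which bonds have to be made and broken here, S7-C8 among them? Read them off the step as drawn: `C[C:8]1(C)[CH:4]=[CH:1][CH:9]=[C:6](c2ccccc2)[S:7]1>>C[C:8](C)=[CH:4]/[CH:1]=[CH:9]\[C:6](c1ccccc1)=[S:7]`. As drawn, from left to right, this step is a six-electron ring opening of a 2H-thiopyran, in which the bond from sulfur to the saturated ring carbon breaks, to an open-chain thiocarbonyl compound with a cis middle double bond. What do you have at the start? A six-membered ring of one sulfur and five carbons, running S7, C8, C4, C1, C9, C6 and back to S7. What sits on those atoms? C8 is the saturated carbon and carries two methyl groups, C6 carries a phenyl group, and C4, C1 and C9 each carry one hydrogen. The ring has its two double bonds at C4-C1 and C9-C6. Now cut S7-C8, the one bond that breaks, and you have an open chain. C4-C1 drops to a single bond, and C9-C6 drops to a single bond. And what is new in the product? S7-C6 rises to a double bond, which leaves sulfur at one end of the chain, bonded to C6 alone. C8-C4 rises to a double bond, with C8 and its two methyl groups at the other end. C1-C9 rises to a double bond in the middle. Geometries from B3LYP-D3(BJ)/def2-SVP; on them electronic energies in the gas phase, barriers from the reactant at its lowest located minimum. From B3LYP-D3(BJ)/def2-SVP to ωB97M-V/def2-TZVP this step's barrier goes from 24.7 kcal/mol to 32.5 kcal/mol: by +7.8 kcal/mol. In its class the 290 steps computed alike have a median move of +8.0 kcal/mol; eight of ten moves range from +7.2 kcal/mol to +8.5 kcal/mol: this step lies inside that span. For a next step computed alike, put the ωB97M-V/def2-TZVP barrier at the B3LYP-D3(BJ)/def2-SVP barrier plus the class's median, allowance 0.8 kcal/mol: the sum lay that near in eight of ten or more of the steps counted. Left as it stands, this step's 24.7 kcal/mol at B3LYP-D3(BJ)/def2-SVP lies 7.8 kcal/mol from its barrier at ωB97M-V/def2-TZVP; once the median is added the distance is 0.2 kcal/mol (the sum: 32.7 kcal/mol): within the allowance. This step belongs to the 290 steps counted.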